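The groups at the reacting atoms can be read off the reaction as drawn: `[CH:4]#[N+:2][NH-:6].CN(C)[CH:5]=[CH2:8]>>CN(C)[C@@H:5]1[NH:6][N:2]=[CH:4][CH2:8]1`. The partner `[CH:4]#[N+:2][NH-:6]` is a chain of three atoms, C4, N2 and N6. C4 bears one hydrogen and is joined to N2 by a triple bond. N2 bears no hydrogen and carries the formal positive charge. N6 bears one hydrogen and carries the formal negative charge. Each end of this chain therefore has hydrogen as its single substituent, with no carbon group on C4 and none on N6. The partner `CN(C)[CH:5]=[CH2:8]` has a double bond between C5 and C8. C5 bears one hydrogen and a dimethylamino group, attached through its nitrogen, which holds the two methyl groups. C8 is a methylene end with two hydrogens and no other group.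

The step drawn here, read from left to right, is a 1,3-dipolar cycloaddition of a nitrile imine to an alkene.

Reading the labels from the left side to the right, two bonds form. C4-C8 forms between the carbon end of the nitrile imine and the methylene end of the alkene. N6-C5 forms between the nitrogen end of the nitrile imine and the carbon that holds the dimethylamino group. C4-N2 drops to a double bond, and C8-C5 drops to a single bond. The atoms N2 and N6 stay joined to each other, so the chain of the nitrile imine stays whole in the product. The product `CN(C)[C@@H:5]1[NH:6][N:2]=[CH:4][CH2:8]1` is a ring that runs from C5 through N6, N2, C4 and C8 and back to C5. In this ring C4 keeps its hydrogen and is double-bonded to N2, N6 keeps its hydrogen, and C8 is a ring methylene group. The formal charges on N2 and N6 are gone, and the product is drawn as a neutral molecule. C5 keeps its hydrogen and the dimethylamino group. With N6 and C8 as its other two neighbours, C5 has four different attachments and is a stereocentre, drawn in one configuration. At the saddle point the reacting atoms C4, N2, N6, C5 and C8 form a ring of five atoms.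

How far a bond has come means the share that it has made of its change in Wiberg bond order between the path's two ends; energies are electronic, at B3LYP-D3(BJ)/def2-SVP, in the gas phase, counted from the complex of the two partners. The barrier comes to 7.6 kcal/mol, the reaction energy to -50.5 kcal/mol. The saddle point in numbers: C4-C8 2.22 Å (bond order 0.29) and N6-C5 2.96 Å (bond order 0.08). On the mean the two forming bonds have come 18% of their way at the saddle point; the 273 steps of its class computed alike show a median of 23%, eight of ten between 19% and 26%: this step lies at the lower edge of that span, within a point of its end. Of these steps the half with a reaction energy of -56.0 kcal/mol or under has its saddle points at a median of 22%, the other half at 25%: in this class the bonds have come less far at the saddle points of the more downhill steps; this step is of the less downhill half. The 87 classes computed alike, cut in three by their median reaction energies: in the most downhill third (-107.9 kcal/mol to -31.5 kcal/mol) the classes' saddle points lie at a median of 27%, in the middle third at 39%, in the third at the uphill end (-9.5 kcal/mol to +39.7 kcal/mol) at 51%; this step's class, at -56.0 kcal/mol, is of the first third; for related steps textbooks know this direction, the more downhill the earlier the saddle point, as the Hammond postulate. Eight of ten or more of the steps of this step's class keep within 4 points of its median; allow for as much on a next step of the class; less far the more downhill that next step is.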